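`CS/[CH:2]=[CH:8]/[CH:4]=[CH2:1].C1COC([CH:6]=[O:5])O1`

The ring in which the bonds change holds six atoms: C2, C8, C4 and C1 of the diene `CS/[CH:2]=[CH:8]/[CH:4]=[CH2:1]`, and C6 and O5 of the aldehyde `C1COC([CH:6]=[O:5])O1`. C2 carries the methylthio group, C1 is the methylene end of the diene, and C6 carries the dioxolane ring. The two ends of the diene can meet the carbon-oxygen double bond in two ways. In the ortho pairing, drawn as `CS/[CH:2]=[CH:8]/[CH:4]=[CH2:1].C1COC([CH:6]=[O:5])O1>>CS[C@@H:2]1[CH:8]=[CH:4][CH2:1][O:5][C@@H:6]1C1OCCO1`, C2-C6 and C1-O5 form. In the meta pairing, drawn as `CS/[CH:2]=[CH:8]/[CH:4]=[CH2:1].C1COC([CH:6]=[O:5])O1>>CS[C@H:2]1[CH:8]=[CH:4][CH2:1][C@@H:6](C2OCCO2)[O:5]1`, C1-C6 and C2-O5 form. In both pairings C6-O5 drops to a single bond, as do C2-C8 and C4-C1, and C8-C4 rises to a double bond. The ortho products have O5 between C1 and C6, so the two substituted ring carbons, C2 and C6, are neighbours. The meta products have O5 between C2 and C6, so both substituted carbons flank the ring oxygen. Each pairing also goes by two names, endo and exo, and the same bonds form under both names. That makes four paths, with four products: endo ortho gives `CS[C@@H]1C=CCO[C@@H]1C1OCCO1`, exo meta gives `CS[C@H]1C=CC[C@H](C2OCCO2)O1`, exo ortho gives `CS[C@@H]1C=CCO[C@H]1C1OCCO1`, and endo meta gives `CS[C@H]1C=CC[C@@H](C2OCCO2)O1`. How far have the two new bonds come at each transition state? How high is each barrier? Which name separates the barriers, the pairing or endo and exo?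

Bond orders are Wiberg bond orders in the IAO basis, at B3LYP-D3(BJ)/def2-SVP. On the endo ortho path the optimised saddle point shows C2-C6 at 2.09 Å and C1-O5 at 1.96 Å at the transition state of the endo ortho path, and on average the two forming bonds stand at 44% of their change in bond order. The exo meta path, with the other pairing, comes to C1-C6 at 1.96 Å and C2-O5 at 2.19 Å at the transition state of the exo meta path, and on average the two forming bonds stand at 39% of their change in bond order. Back in the ortho pairing, the exo form has C2-C6 at 2.09 Å and C1-O5 at 1.96 Å at the transition state of the exo ortho path, and on average the two forming bonds stand at 43% of their change in bond order. The endo meta structure has C1-C6 at 1.91 Å and C2-O5 at 2.32 Å at the transition state of the endo meta path, and on average the two forming bonds stand at 36% of their change in bond order.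

The question of height comes next. The setting, unless another is named: electronic energy, ωB97M-V/def2-TZVP//B3LYP-D3(BJ)/def2-SVP, the gas phase, with a barrier measured from the separated molecules. Set side by side, the four paths stand as follows, in rising order of the barrier in electronic energy above the separated molecules at ωB97M-V/def2-TZVP//B3LYP-D3(BJ)/def2-SVP in the gas phase: the endo meta path, 13.6 kcal/mol, and the exo meta path, 14.2 kcal/mol, about the same; the endo ortho path, 20.5 kcal/mol, and the exo ortho path, 20.5 kcal/mol, about the same. Comparing the two endo paths, the barrier in electronic energy above the separated molecules at ωB97M-V/def2-TZVP//B3LYP-D3(BJ)/def2-SVP in the gas phase of the endo meta path lies 6.9 kcal/mol below that of the endo ortho path. Within the meta pairing, the barrier in electronic energy above the separated molecules at ωB97M-V/def2-TZVP//B3LYP-D3(BJ)/def2-SVP in the gas phase of the exo meta path and that of the endo meta path lie 0.6 kcal/mol apart, which counts as about the same. The endo meta path and the exo meta path lie too close to name a winner.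

Where along the path does each transition state stand? The transition state of the endo ortho path is central, and the transition state of the exo ortho path is central. The transition state of the exo meta path is early, and the transition state of the endo meta path is early. How evenly do the two new bonds advance? In rising order of the synchronicity at the transition state: the endo meta path, 0.53; the exo meta path, 0.66; the endo ortho path, 0.95, and the exo ortho path, 0.95, about the same. Which new bond has come further on the meta paths? At the transition state of the exo meta path, C1-C6 is further along than C2-O5, and at the transition state of the endo meta path, C2-O5 is less advanced than C1-C6.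

The same four saddle points can also be read with the energy of the geometry calculation. The endo ortho path has a 13.1 kcal/mol barrier in electronic energy above the separated molecules at B3LYP-D3(BJ)/def2-SVP in the gas phase on the endo ortho path. The exo meta path shows an 8.1 kcal/mol barrier in electronic energy above the separated molecules at B3LYP-D3(BJ)/def2-SVP in the gas phase on the exo meta path. The exo ortho path comes to a 13.4 kcal/mol barrier in electronic energy above the separated molecules at B3LYP-D3(BJ)/def2-SVP in the gas phase on the exo ortho path. The endo meta path has a 6.8 kcal/mol barrier in electronic energy above the separated molecules at B3LYP-D3(BJ)/def2-SVP in the gas phase on the endo meta path.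

Now the four products. In rising order of the reaction energy in electronic energy between the separate, relaxed molecules of the two sides at ωB97M-V/def2-TZVP//B3LYP-D3(BJ)/def2-SVP in the gas phase: the exo meta path, -35.0 kcal/mol; the endo meta path, -32.1 kcal/mol; the exo ortho path, -30.7 kcal/mol; the endo ortho path, -29.5 kcal/mol. Does the reaction energy go along with the barrier here? Among the four paths, in every pair that differs in both, the lower barrier in electronic energy above the separated molecules at ωB97M-V/def2-TZVP//B3LYP-D3(BJ)/def2-SVP in the gas phase goes with the lower reaction energy between the separate, relaxed molecules of the two sides.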